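Take a look at the two molecules in front of you, `C[S:2]Cc1ccccc1Cl` and `C=C[CH2:5][Cl:9]`. S2 carries a methyl group on one side and, on the other, a methylene group joined to a benzene ring, and that ring has a chlorine on the carbon next to the point of attachment. C5 is a methylene group that bears Cl9 and is joined to a vinyl group. Now the whole change as drawn: `C[S:2]Cc1ccccc1Cl.C=C[CH2:5][Cl:9]>>C=C[CH2:5][S@@+:2](C)Cc1ccccc1Cl.[Cl-:9]`. As drawn, from left to right, this step is a bimolecular alkylation of a sulfide by an alkyl halide to a sulfonium salt. Which bonds change? S2-C5 forms and C5-Cl9 breaks in the same step. S2 ends up with three carbons and a positive formal charge, and Cl9 leaves as chloride.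

So how high is the barrier? And when you quote it, which kind of energy do you mean, and from which starting point do you count?

You need a convention to begin with: unless something else is named, an energy here is an electronic energy at ωB97M-V/def2-TZVP on geometries from B3LYP-D3(BJ)/ma-def2-SVP (with p functions on hydrogen) in a conductor-like polarizable continuum model of acetonitrile, and a barrier is counted from the separated molecules; the geometries were optimised in that medium too. For the bare electronic energy, the calculation finds a barrier of 19.5 kcal/mol in electronic energy above the separated molecules at ωB97M-V/def2-TZVP//B3LYP-D3(BJ)/ma-def2-SVP (with p functions on hydrogen) in a conductor-like polarizable continuum model of acetonitrile.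

Now walk through the kinds of energy. Zero-point energy is the vibrational energy that a molecule keeps even in its lowest vibrational state. With that term included, you arrive at a barrier of 19.6 kcal/mol in electronic energy with zero-point energy above the separated molecules at ωB97M-V/def2-TZVP//B3LYP-D3(BJ)/ma-def2-SVP (with p functions on hydrogen) in a conductor-like polarizable continuum model of acetonitrile. The next kind is enthalpy, and there the saddle point stands at a barrier of 19.9 kcal/mol in enthalpy above the separated molecules at ωB97M-V/def2-TZVP//B3LYP-D3(BJ)/ma-def2-SVP (with p functions on hydrogen) in a conductor-like polarizable continuum model of acetonitrile. What about free energy? You get a barrier of 30.5 kcal/mol in free energy (harmonic, 1 atm) above the separated molecules at ωB97M-V/def2-TZVP//B3LYP-D3(BJ)/ma-def2-SVP (with p functions on hydrogen) in a conductor-like polarizable continuum model of acetonitrile. In the shift itself, going from electronic energy to free energy (harmonic, 1 atm) at B3LYP-D3(BJ)/ma-def2-SVP (with p functions on hydrogen) in a conductor-like polarizable continuum model of acetonitrile raises the barrier, counted from the separated molecules, by 11.0 kcal/mol. Change the treatment of the low modes and you read a barrier of 32.1 kcal/mol in free energy (low modes after Grimme, 1 atm) above the separated molecules at ωB97M-V/def2-TZVP//B3LYP-D3(BJ)/ma-def2-SVP (with p functions on hydrogen) in a conductor-like polarizable continuum model of acetonitrile. Change the standard state as well and the value is a barrier of 30.2 kcal/mol in free energy (low modes after Grimme, 1 M) above the separated molecules at ωB97M-V/def2-TZVP//B3LYP-D3(BJ)/ma-def2-SVP (with p functions on hydrogen) in a conductor-like polarizable continuum model of acetonitrile.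

Where does the count start? Up to now it has started from the separated molecules. The two partners also form a complex, and that minimum is a starting point of its own. From there, the calculation has a barrier of 22.2 kcal/mol in electronic energy above the complex of the two partners at ωB97M-V/def2-TZVP//B3LYP-D3(BJ)/ma-def2-SVP (with p functions on hydrogen) in a conductor-like polarizable continuum model of acetonitrile. In free energy, the same zero gives a barrier of 23.7 kcal/mol in free energy (harmonic, 1 atm) above the complex of the two partners at ωB97M-V/def2-TZVP//B3LYP-D3(BJ)/ma-def2-SVP (with p functions on hydrogen) in a conductor-like polarizable continuum model of acetonitrile.

How far apart do the two zeros lie? Counted from the complex of the two partners the barrier in electronic energy at B3LYP-D3(BJ)/ma-def2-SVP (with p functions on hydrogen) in a conductor-like polarizable continuum model of acetonitrile is 3.8 kcal/mol higher than counted from the separated molecules. One caution: in a basis of this size each partner borrows the other's basis functions once the two are close, which lowers the complex and the transition state by a few kcal/mol against the separated molecules (basis-set superposition).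

And where does the step lead? The step has a reaction energy in electronic energy between the minima at the two ends of the path at ωB97M-V/def2-TZVP//B3LYP-D3(BJ)/ma-def2-SVP (with p functions on hydrogen) in a conductor-like polarizable continuum model of acetonitrile that comes to -3.5 kcal/mol. The path shows a reaction energy in electronic energy between the minima at the two ends of the path at B3LYP-D3(BJ)/ma-def2-SVP (with p functions on hydrogen) in a conductor-like polarizable continuum model of acetonitrile that comes to -7.8 kcal/mol.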